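`Br/[CH:6]=[CH:1]/[CH:5]=[CH2:7].O=C[CH:2]=[CH2:4]`

Two carbon-carbon bonds have to be made: C7-C2 forms and C6-C4 forms, and as drawn no bond breaks outright. The diene `Br/[CH:6]=[CH:1]/[CH:5]=[CH2:7]` carries bromine on C6 and ends in the methylene carbon C7. The alkene partner `O=C[CH:2]=[CH2:4]` carries the aldehyde group on C2, and C4 is its methylene end. Within the diene, C7-C5 drops to a single bond and C1-C6 drops to a single bond, while C5-C1 rises to a double bond. In the alkene partner, C2-C4 drops to a single bond. The product `O=C[C@H:2]1[CH2:7][CH:5]=[CH:1][C@@H:6](Br)[CH2:4]1` is a cyclohexene with bromine on C6 and the aldehyde group on C2. At the saddle point the reacting atoms form a ring of six atoms, the diene is s-cis and the approach is endo. The saddle point and the minima on both sides were optimised at B3LYP-D3(BJ)/def2-SVP in the gas phase; every other level is a single point on those geometries.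

How high is the barrier of this step, and how far does the number differ when another level is applied to the same set of geometries? A convention comes before any number: energies are given in electronic energy at B3LYP-D3(BJ)/def2-SVP in the gas phase, unless something else is named, and a barrier is counted from the separated molecules.

The shifts are taken one level after another. With the same hybrid in another basis set, in electronic energy in the gas phase, the change from B3LYP-D3(BJ)/def2-SVP to B3LYP/6-31G(d)//B3LYP-D3(BJ)/def2-SVP raises the barrier, counted from the separated molecules, by 9.8 kcal/mol (this shift includes the effect of dropping the dispersion correction). For the triple-zeta single point, in electronic energy in the gas phase, the change from B3LYP-D3(BJ)/def2-SVP to B3LYP-D3(BJ)/def2-TZVP//B3LYP-D3(BJ)/def2-SVP raises the barrier, counted from the separated molecules, by 3.9 kcal/mol. For the next level, in electronic energy in the gas phase, the change from B3LYP-D3(BJ)/def2-SVP to M06-2X/6-31G(d)//B3LYP-D3(BJ)/def2-SVP raises the barrier, counted from the separated molecules, by 2.4 kcal/mol. In the geometry's own basis set, in electronic energy in the gas phase, the change from B3LYP-D3(BJ)/def2-SVP to PBE0-D3(BJ)/def2-SVP//B3LYP-D3(BJ)/def2-SVP lowers the barrier, counted from the separated molecules, by 1.7 kcal/mol. For the remaining level, in electronic energy in the gas phase, the change from B3LYP-D3(BJ)/def2-SVP to ωB97X-D/def2-TZVP//B3LYP-D3(BJ)/def2-SVP raises the barrier, counted from the separated molecules, by 8.1 kcal/mol.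

What, then, are the barriers themselves? The calculation finds that on the geometries optimised at B3LYP-D3(BJ)/def2-SVP, the saddle point's and those of the minima on both sides, the barrier in electronic energy above the separated molecules in the gas phase comes to 10.7 kcal/mol at B3LYP-D3(BJ)/def2-SVP, 20.5 kcal/mol at B3LYP/6-31G(d), 14.6 kcal/mol at B3LYP-D3(BJ)/def2-TZVP, 13.1 kcal/mol at M06-2X/6-31G(d), 9.0 kcal/mol at PBE0-D3(BJ)/def2-SVP and 18.8 kcal/mol at ωB97X-D/def2-TZVP.

Which reaction energies stand beside these barriers? The optimisation level yields a reaction energy of -45.6 kcal/mol in electronic energy between the separate, relaxed molecules of the two sides at B3LYP-D3(BJ)/def2-SVP in the gas phase. The next single point has a reaction energy of -38.2 kcal/mol in electronic energy between the separate, relaxed molecules of the two sides at B3LYP/6-31G(d)//B3LYP-D3(BJ)/def2-SVP in the gas phase. The triple-zeta single point comes with a reaction energy of -38.4 kcal/mol in electronic energy between the separate, relaxed molecules of the two sides at B3LYP-D3(BJ)/def2-TZVP//B3LYP-D3(BJ)/def2-SVP in the gas phase. Then comes a reaction energy of -51.6 kcal/mol in electronic energy between the separate, relaxed molecules of the two sides at M06-2X/6-31G(d)//B3LYP-D3(BJ)/def2-SVP in the gas phase. The fifth level returns a reaction energy of -55.5 kcal/mol in electronic energy between the separate, relaxed molecules of the two sides at PBE0-D3(BJ)/def2-SVP//B3LYP-D3(BJ)/def2-SVP in the gas phase. The series closes with a reaction energy of -45.7 kcal/mol in electronic energy between the separate, relaxed molecules of the two sides at ωB97X-D/def2-TZVP//B3LYP-D3(BJ)/def2-SVP in the gas phase.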